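`Cl[C:3]#[N+:7][O-:8].COc1ccc(C[C:2]#[CH:9])cc1`

Two bonds have to be made here, C3-C9 and O8-C2, and the drawing shows none that breaks: `Cl[C:3]#[N+:7][O-:8].COc1ccc(C[C:2]#[CH:9])cc1>>COc1ccc(C[c:2]2[o:8][n:7][c:3](Cl)[cH:9]2)cc1`. The step drawn here, read from left to right, is a 1,3-dipolar cycloaddition of a nitrile oxide to an alkyne. What are you looking at on the left? The first molecule is the nitrile oxide: C3 is triply bonded to N7, N7 is singly bonded to O8, N7 carries a formal positive charge and O8 a formal negative one. What else sits on C3? A chlorine atom, and nothing more. The partner is an alkyne with its triple bond between C9 and C2. C9 carries one hydrogen. C2 carries a methylene group, and that methylene is joined to a benzene ring with a methoxy group in the para position. Which end of the alkyne meets which end of the nitrile oxide? As drawn, the chlorine-bearing C3 takes C9, the carbon with the hydrogen, and O8 takes C2, the carbon with the methylene group. C3-N7 drops to a double bond, and C9-C2 drops to a double bond. What do you get on the right? An isoxazole, a five-membered ring drawn aromatic, with its atoms in the order C2, O8, N7, C3, C9. The formal charges of the left-hand side are gone. The chlorine now stands on the ring carbon next to nitrogen, and the methylene group on the ring carbon next to oxygen. Every structure stays as optimised in the gas phase; a solvent model changes the energy alone; all barriers rest on electronic energies from B3LYP-D3(BJ)/def2-SVP; a barrier is counted from the separated molecules. For this step the calculation gives a barrier of 5.3 kcal/mol in the gas phase and of 7.3 kcal/mol in a conductor-like polarizable continuum model of acetonitrile; the shift with the change of medium is +2.0 kcal/mol. With 285 steps of this class counted, a median shift of +2.0 kcal/mol is found, and a span of +1.1 kcal/mol to +2.9 kcal/mol for eight of ten; this step belongs to those counted and lies within that span. Turning to a further step of this class, add 2.0 kcal/mol to its barrier in the gas phase to estimate the one in the conductor-like model of acetonitrile; the margin on that is 0.9 kcal/mol (so far does the span reach from its median); no error of a continuum model is in that margin, only the spread of the shift. For the step at hand, 5.3 kcal/mol plus 2.0 kcal/mol gives 7.3 kcal/mol, the very value computed in the conductor-like model of acetonitrile, to the tenth; the barrier in the gas phase, left as it is, lies 2.0 kcal/mol from the value computed in the conductor-like model of acetonitrile.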